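Note to self, bonds first. In `COC[C@@H:1]1[CH:8]=[C:3](C)[O:7]1>>COC/[CH:1]=[CH:8]/[C:3](C)=[O:7]` the one bond that has to break is O7-C1, and no bond forms between atoms that were apart. The rest is bookkeeping on what stays connected: C3-C8 drops to a single bond, C8-C1 rises to a double bond, and O7-C3 rises to a double bond. The step drawn here, read from left to right, is a four-electron ring opening of a 2H-oxete.

Now the substituents. The ring as drawn has four atoms, three carbons and one oxygen. C1 is the stereocentre of the reactant and carries a methoxymethyl group and one hydrogen. C8 carries one hydrogen, and C3 carries a methyl group. In the product the ring is gone and C1 is no longer a stereocentre. C3 is now a ketone carbon that keeps its methyl group, and the double bond between C8 and C1 is drawn trans, with the methoxymethyl group and the ketone carbon on opposite sides.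

What is open: how far is O7-C1 stretched at the saddle point? Where do the other three bonds stand by then? Does charge pile up on O7 as it lets go of C1? And what does all this cost?

Start with the length. The optimised reactant has O7-C1 at 1.48 Å at the reactant end of the path, and the transition state has O7-C1 at 1.99 Å at the transition state.

On to bond orders. By bond order is meant the Wiberg bond order in the IAO basis, by charge the IAO charge, at B3LYP-D3(BJ)/def2-SVP. In these terms, O7-C1 has made 47% of its change in bond order at the transition state, with a bond order of 0.51 for O7-C1. The remaining ring bonds carry a bond order of 1.34 for O7-C3, a bond order of 1.26 for C8-C1 and a bond order of 1.48 for C3-C8.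

Back to the two atoms of the breaking bond. The reactant has a charge of -0.40 e on O7 at the reactant end of the path beside a charge of 0.10 e on C1. The transition state has a charge of -0.46 e on O7 at the transition state beside a charge of 0.08 e on C1.

Where between reactant and product does this structure lie? This is a central transition state. Does the path pause anywhere between its two ends? The path has a single stage.

Now the energies. Barriers are counted from the minimum at the reactant end of the path; unless something else is named they are given in free energy (low modes after Grimme, 1 atm), in the gas phase, at ωB97M-V/def2-TZVP//B3LYP-D3(BJ)/def2-SVP. How high is the climb? The calculation gives a barrier in free energy (low modes after Grimme, 1 atm) above the minimum at the reactant end of the path at ωB97M-V/def2-TZVP//B3LYP-D3(BJ)/def2-SVP in the gas phase that comes to 22.4 kcal/mol. And where does the step end? For the product `COC/C=C/C(C)=O` there is a reaction energy in free energy (low modes after Grimme, 1 atm) between the minima at the two ends of the path at ωB97M-V/def2-TZVP//B3LYP-D3(BJ)/def2-SVP in the gas phase that comes to -25.9 kcal/mol.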